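A: In `CC(C)[C:6](C)=[N+:1]=[CH-:9].[CH4:5]>>CC(C)[CH:6](C)/[N:1]=[CH:9]\[CH3:5]`, C5-C9 and C6-H5 have to be made and C5-H5 has to be broken; how far apart do two kinds of calculation put the barrier of such a step, and what do I allow for on the next one?

B: The steps classed with this one are steps that start from two molecules, taken from a public data set and computed anew; they share one pattern of bonds with it: a carbon-carbon bond forms, a carbon-hydrogen bond forms, a carbon-hydrogen bond breaks and a carbon-nitrogen double bond becomes a single bond. Of a structure only the changing bonds, and which of them have an atom in common, decide on membership; 10 non-hydrogen atoms is the largest member's size. Start with the drawing of `[CH-:9]=[N+:1]=[C:6](C)C(C)C`. It holds a chain of three reacting atoms, C6, N1 and C9, joined by two double bonds. N1 carries a formal positive charge and C9 a formal negative charge. C9 is the end of the chain and bears one hydrogen. C6 is the other end, and it bears a methyl group and an isopropyl group, with no hydrogen on it as drawn. The partner `[CH4:5]` is methane, whose carbon C5 bears four hydrogens, H5 among them. C5 and H5 share the bond that breaks, and each of them takes a new partner at an opposite end of the chain. C6-N1 drops to a single bond. In the product `[CH3:5]/[CH:9]=[N:1]\[CH:6](C)C(C)C` the formal charges are gone: C9 now bears the methyl group built on C5 beside its own hydrogen, and C6 now bears the former H5 beside its methyl and isopropyl groups.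

Barriers from the separated molecules, in electronic energy, in the gas phase, on geometries optimised at B3LYP-D3(BJ)/def2-SVP. This step's barrier reads 47.0 kcal/mol at B3LYP/def2-SVP and 42.4 kcal/mol at B3LYP-D3(BJ)/def2-SVP, a move by -4.6 kcal/mol. Among the 78 steps of its class computed alike the median move is -5.6 kcal/mol; between -7.5 kcal/mol and -4.2 kcal/mol lie eight of ten: this step lies inside that span. What carries over to a next step computed alike is the barrier at B3LYP/def2-SVP plus the class's median, with an allowance of 1.9 kcal/mol, as an estimate of the barrier at B3LYP-D3(BJ)/def2-SVP: the sum lay that near in eight of ten or more of the steps counted. If nothing is added, this step's barrier at B3LYP/def2-SVP is 4.6 kcal/mol off the one at B3LYP-D3(BJ)/def2-SVP; adding the median gives 41.4 kcal/mol and leaves 1.0 kcal/mol: within the allowance. This step belongs to the 78 steps counted.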